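The bonds to be made and broken, named by their atom labels, open the discussion of `Brc1ccc([C:9]#[N+:3][CH2-:8])cc1.CCN(C)[C:6]#[N:7]>>CCN(C)[C:6]1=[N:7][CH2:8][N:3]=[C:9]1c1ccc(Br)cc1`. The step drawn here, read from left to right, is a 1,3-dipolar cycloaddition of a nitrile ylide to a cyano group. Two bonds have to form, C9-C6 and C8-N7, and the drawing shows no bond that breaks and leaves two atoms apart. The nitrile ylide is a chain of three heavy atoms, C9, N3 and C8. C9 bears a phenyl ring with a bromine atom para to it and is joined by a triple bond to N3, which carries a formal positive charge. N3 is bonded in turn to C8, a methylene end with a formal negative charge. In the other molecule, the cyano group consists of C6 and N7. C6 carries an amino nitrogen substituted by one methyl and one ethyl group, and N7 is terminal, with no substituent. C9-C6 joins the aryl-bearing carbon of the ylide to the amino-bearing carbon of the cyano group, and C8-N7 joins the methylene end to the terminal nitrogen. C6-N7, triple in the reactant, is drawn as a double bond in the product. The triple bond at N3 is also drawn as a double bond there, to C9. The product is drawn neutral, with neither formal charge. It holds a ring of five atoms, in which the methylene carbon stands between two nitrogens. The zero of every barrier is the separated molecules; the barriers told here are electronic energies, all at B3LYP-D3(BJ)/def2-SVP; the structures are the gas-phase ones throughout, and a solvent model is laid on them in single-point calculations. This step's barrier is 5.6 kcal/mol in the gas phase and 8.7 kcal/mol in a conductor-like polarizable continuum model of acetonitrile, and the shift is +3.1 kcal/mol. With 34 steps of this class counted, the shift of the barrier has +2.0 kcal/mol as its median and +0.4 kcal/mol to +3.8 kcal/mol as the span of eight in ten; this step belongs to those counted and lies within that span. If a further step of this class is in question, its barrier in the gas phase plus 2.0 kcal/mol stands for the one in the conductor-like model of acetonitrile, the margin being 1.8 kcal/mol (so far does the span reach from its median); the margin takes up the spread of the shift: how near a continuum model comes to a real solvent is another matter; at 1.8 kcal/mol the margin is over half of the median's 2.0 kcal/mol: the rule says which way the barrier shifts rather than how far. This step's barrier by the rule is 5.6 kcal/mol plus 2.0 kcal/mol, which is 7.6 kcal/mol; the calculation in the conductor-like model of acetonitrile gives 8.7 kcal/mol, a distance of 1.1 kcal/mol, inside the margin; with nothing added the gap would be 3.1 kcal/mol.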